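How much of the ring-closing bond exists once this molecule stands at its saddle point? We write the step on the board: `C[C:6](=[CH2:4])[CH-:5][N+:1](C1CCCC1)=[CH2:2]>>C[C:6]1=[CH:5][N:1](C2CCCC2)[CH2:2][CH2:4]1`.

The step drawn here, read from left to right, is a 1,5-electrocyclisation of a C-vinyl azomethine ylide.

Let us read the left side atom by atom. N1 carries a formal positive charge and the cyclopentyl group, and it has a double bond to the methylene end C2. C5 carries a formal negative charge and is bonded to both N1 and C6. C6 bears a methyl group and has a double bond to the second methylene end, C4. On the right we find a five-membered ring with the nitrogen in it and a methyl group on the ring double bond.

Now the bookkeeping. C2-C4 is the new bond. N1-C2 drops to a single bond, C6-C4 drops to a single bond, and C5-C6 rises to a double bond. So four bonds need watching, and our questions are plain ones. How close do the two methylene ends come at the saddle point? How far has each bond moved there? Which methylene end changes its charge on the way up?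

The optimised structure has a single imaginary frequency of 379i cm-1. For the gap between the methylene ends, it has a C2-C4 distance of 2.47 Å at the transition state, which we set beside a C2-C4 distance of 1.54 Å at the product end of the path.

To follow the bonds, we need one convention: the bond orders are of Wiberg's kind, in the IAO basis and the charges are IAO charges, at B3LYP-D3(BJ)/def2-SVP. At the saddle point we read a bond order of 0.43 for C2-C4 at the transition state, and C2-C4 has covered 32% of the way to its product bond order. The three remaining bonds show a bond order of 1.30 for N1-C2, a bond order of 1.43 for C6-C4 and a bond order of 1.47 for C5-C6.

Next, the charges at the two methylene ends. The calculation sets -0.35 e on C2 at the reactant end of the path beside -0.27 e on C2 at the transition state. The partner end carries -0.37 e on C4 at the reactant end of the path and -0.36 e on C4 at the transition state.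

Where does this place the structure on the path? The saddle point is early, and along the path the bonds change in one stage.

How high is the climb, and where does the step end? For the energies, energies are given in free energy (low modes after Grimme, 1 M) at PBE0-D3(BJ)/def2-SVP//B3LYP-D3(BJ)/def2-SVP in the gas phase and a barrier is counted from the minimum at the reactant end of the path, unless something else is named. The calculation gives a barrier of 9.1 kcal/mol above the minimum at the reactant end of the path, in free energy (low modes after Grimme, 1 M) at PBE0-D3(BJ)/def2-SVP//B3LYP-D3(BJ)/def2-SVP in the gas phase. The path closes with a reaction energy that comes to -42.1 kcal/mol between the minima at the two ends of the path, in free energy (low modes after Grimme, 1 M) at PBE0-D3(BJ)/def2-SVP//B3LYP-D3(BJ)/def2-SVP in the gas phase.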